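`Br[C:9](=[CH2:4])[N-:7][N+:6]#[C:1]c1ccccc1`

Four bonds to make or remake, C1-C4, N7-C9, C1-N6 and C9-C4: keep them in view as you read the reaction, `Br[C:9](=[CH2:4])[N-:7][N+:6]#[C:1]c1ccccc1>>Br[C:9]1=[N:7][N:6]=[C:1](c2ccccc2)[CH2:4]1`. As drawn, from left to right, this step is a 1,5-electrocyclisation of an N-vinyl nitrile imine.

What is the starting molecule? It is an open chain, and the phenyl group holds its one ring. C4 is a methylene end, joined by a double bond to C9. C9 bears the bromine atom and is joined by a single bond to N7. N7 carries the formal negative charge and is joined by a single bond to N6, which carries the formal positive charge. N6 is joined by a triple bond to C1, and C1 bears the phenyl group. So the chain runs C4, C9, N7, N6, C1: five atoms from end to end, with carbon at both ends and no bond between those two carbons.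

Which bonds have to change? C1-C4 forms, and it is the one bond that forms in this step. Does any bond break? None does; each of the remaining changes is a change of order. N7-C9 rises to a double bond. C9-C4 drops to a single bond. C1-N6, a triple bond in the reactant, is drawn as a double bond in the product. The nitrogen-nitrogen bond is drawn single on both sides, and you will find no hydrogen changing its atom.

And what is new in the product, `Br[C:9]1=[N:7][N:6]=[C:1](c2ccccc2)[CH2:4]1`? It has a ring of five atoms, closed by C1-C4, and it is drawn with no formal charges. C4 is now a methylene group bonded to two ring carbons, C1 bears the phenyl group and a double bond to N6, and C9 bears the bromine atom and a double bond to N7.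

B3LYP-D3(BJ)/def2-SVP for energies, geometries and harmonic frequencies alike, an ideal gas at 298.15 K and 1 atm; in this class one molecule passes through the saddle point, and barriers count from the reactant at its lowest located minimum. The Gibbs free energy of activation is the electronic barrier plus the changes in zero-point energy and thermal enthalpy, plus the entropy term, which is minus the temperature times the change in entropy. In electronic energy 20.5 kcal/mol, in free energy 21.6 kcal/mol: this reaction's correction comes to +1.1 kcal/mol. By itself the entropy term is +2.4 kcal/mol: on one molecule's way to the saddle point, translation and nearly all rotation stay as they were. 99 reactions counted for the class: a median correction of +0.7 kcal/mol, four in five between -0.1 kcal/mol and +1.2 kcal/mol; here it lies inside that range. What to try on a further reaction of the class: add 0.7 kcal/mol, allow a margin of 0.8 kcal/mol; at least four cases in five stayed inside that. For this reaction the sum is 21.2 kcal/mol, the computed barrier 21.6 kcal/mol: a gap of 0.4 kcal/mol, inside the margin.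

How often such an estimate holds was counted on some computed cases of the class; for further cases it may hold less often.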